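`[Rh+2:4]<-1<-2<-3<-4([O:6]C(=[O:1])C(C)(C)C)(<-[cH]5[cH]1[cH]2[cH]3[cH-]54)<-[n:2]1c(-c2nccc[cH:5]2)nnc(C)c1CCC`

The organic partner is an aromatic triazine ring bearing a pyridine ring, a methyl group and a propyl group, and it sits on Rh4 through N2, the triazine nitrogen flanked by the carbon carrying the pyridine and the carbon carrying the propyl chain: `[Rh+2:4]<-1<-2<-3<-4([O:6]C(=[O:1])C(C)(C)C)(<-[cH]5[cH]1[cH]2[cH]3[cH-]54)<-[n:2]1c(-c2nccc[cH:5]2)nnc(C)c1CCC>>[Rh+2:4]<-1<-2<-3<-4<-5(<-[O:6]=C([OH:1])C(C)(C)C)(<-[cH]6[cH]5[cH]4[cH]2[cH-]63)[c:5]2cccnc2-c2[n:2]1c(c(C)nn2)CCC`.

The step is a carbon-hydrogen cleavage at rhodium in which a bound carboxylate takes the hydrogen. Read as a change of connections, the drawing is brief: by the drawing, Rh4-C5 and H5-O1 form, and C5-H5 breaks. OrbMol v2 (a neural network potential) provided both geometries and energies.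

In the starting complex Rh4 bears cyclopentadienyl and pivalate. The pivalate is attached through O6, with O1 on the same carboxyl carbon. C5 is the pyridine carbon next to the ring carbon that links pyridine to triazine, and H5 is the hydrogen it carries, the atom that travels from the pyridine to the carboxylate. At the end of the drawing the organic partner holds Rh4 through both N2 and C5, in a ring made of those atoms, the metal and the carbons between them, while pivalic acid stays on Rh4 through O6.

The drawing gives connections alone and leaves several matters open. Does C5 already lie near the metal before its hydrogen departs? At the top, is H5 nearer to C5 or to O1? Does O6 keep its hold on Rh4 while the hydrogen crosses? Has the chelate bite of the organic partner taken shape by the top? What does the crossing cost, and on which side does the energy end?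

At the start C5 is within reach of Rh4, a contact that is not drawn. Rh4-C5 runs from 2.50 Å at the outset to 2.20 Å at the top and to 2.02 Å at the finish. C5-H5 moves from 1.09 Å at the outset to 1.26 Å at the top, and at the top H5-O1 is 1.40 Å, at the finish 0.98 Å. At the top the angle C5-H5-O1 comes to 167°. Rh4-O6 stands at 2.06 Å at the top, against 2.02 Å at the outset and 2.13 Å at the finish, and Rh4-N2 goes from 2.10 Å at the outset to 2.11 Å at the top and to 2.13 Å at the finish. The angle O6-Rh4-C5 measures 100° at the top, and the angle N2-Rh4-C5 is 78° at the top and 79° at the finish.

The start is the form with one carboxylate arm free, and the cost of getting there from the chelate is left out. OrbMol v2 imitates ωB97M-V/def2-TZVPD, and a small network taught at that level on like steps corrected its electronic energies. The complex bears one positive charge overall, and the counterion was left out. The zero is the starting form, in gas-phase electronic energy. The path passes a saddle point 5.5 kcal/mol above the start. The barrier is that of a single starting conformer. The step ends 14.2 kcal/mol below its start, which leaves 19.7 kcal/mol for the reverse step. Zero-point energy is left out of the electronic energies, while a hydrogen moves in this step.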